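We start with the bonds that form and break, and we put the whole step on the board: `[Ni:2]([CH2:3][CH2:1]c1c(cc(c(c1)C(=O)NC1CN2CCCCN2C1)OC)N)(<-[P:6](C(C)(C)C)(C(C)(C)C)C(C)(C)C)[Br:5]>>[NiH:2]<-1([Br:5])(<-[CH2:3]=[CH:1]1c1cc(C(NC2CN3CCCCN3C2)=O)c(OC)cc1N)<-[P:6](C(C)(C)C)(C(C)(C)C)C(C)(C)C`. By the drawing, Ni2-H1 forms while C1-H1 breaks; C1 joins Ni2 as part of the bound alkene. The origin of both geometries and energies is the neural network potential OrbMol v2. Now we read the drawing from the metal outward. Ni2 carries the alkyl carbon C3, C3 is bonded to C1, and C1 carries H1 and a benzene ring. That ring holds an amino group on the carbon next to the one bearing C1, a methoxy group across from C1, and an amide beside the methoxy group. The amide nitrogen sits on a five-membered ring, which is fused to a six-membered ring through a nitrogen-nitrogen bond. In kind, the step is a beta-hydride elimination at nickel. The ligands of Ni2 at the start include tri-tert-butylphosphine and bromide. We mark the limits of our board before going on. This is a single step of the cycle, from a complex treated as already formed.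

The drawing leaves us some questions. Does anything hold H1 to the metal before it moves? At the start H1 and C1 are held by Ni2 in an agostic contact that is not drawn. Which groups stand opposite each other on nickel? At the start C3 stands across Ni2 from P6, at the end the former H1 from Br5; rearranged forms were left out. And which spin state do we assign? All three points were computed with paired spins, as a singlet.

Let us walk through the shape, starting with the atoms at the heart of the step. C1-H1 is 1.22 Å before the step, and the angle C1-H1-Ni2 is 96° before the step. Before the step Ni2-C1 measures 2.13 Å. Next we follow the hydrogen as it goes over to the metal. Ni2-H1 runs from 1.61 Å through 1.42 Å at the saddle point to 1.41 Å. The saddle-point length of C1-H1 is left out, as the method fixes it less well. We then look at the carbon framework and the other ligands. Ni2-C3 moves from 1.89 Å before the step to 2.01 Å at the transition state. Before the step C3-C1 is 1.47 Å, at the saddle point 1.40 Å, after the step 1.36 Å. Ni2-P6 moves from 2.33 Å through 2.26 Å in the transition structure to 2.21 Å. Ni2-Br5 is 2.31 Å before the step, 2.38 Å at the transition state and 2.40 Å after the step.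

Before we write down any energies, we note how they were obtained. OrbMol v2 approximates ωB97M-V/def2-TZVPD, and a small network taught at that level on like steps corrected the electronic energies. We also fix our reference on the board. Numbers mean gas-phase electronic energy, measured from the starting minimum. At the transition state we write an activation barrier of 3.0 kcal/mol. The barrier rests on one starting conformer. The step ends 1.8 kcal/mol above its start. One barrier of the step, forward or back, lies near the method's error. Electronic energies contain no zero-point energy, and a hydrogen moves in this step. With zero-point energy the reverse barrier lies under one kcal/mol.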